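Read from the drawing, `CO[C:7](=[O:8])[N-:3][N+:9]#[C:6]c1ccc(Cl)cc1>>CO[c:7]1[o:8][c:6](-c2ccc(Cl)cc2)[n:9][n:3]1` carries a para-chlorophenyl group on C6 and a methoxy group on C7. As drawn, from left to right, this step is a ring closure of an N-acyl nitrile imine to a 1,3,4-oxadiazole. The ring closes through the carbonyl oxygen of the alkoxycarbonyl group on nitrogen, not through that group's alkoxy oxygen. The reactant `CO[C:7](=[O:8])[N-:3][N+:9]#[C:6]c1ccc(Cl)cc1` is a nitrile imine with an open chain from C6 to C7. At one end of that chain, C7 bears the methoxy oxygen and the carbonyl oxygen O8, and its third neighbour is N3. N3 carries the formal negative charge and has two neighbours, C7 and N9. N9 carries the formal positive charge and is triple-bonded to C6, whose other neighbour is a carbon of the aryl ring. The product `CO[c:7]1[n:3][n:9][c:6](-c2ccc(Cl)cc2)[o:8]1` has no formal charges and holds a five-membered ring made of O8, C6, N9, N3 and C7. One bond is new on the product side, C6-O8, and no bond between two atoms is gone. With the ring drawn in one Kekulé form, C7-O8 drops to a single bond and N3-C7 rises to a double bond. C6-N9, drawn triple in the reactant, stands double in that same form. The two levels differ in how the energy is computed, not in the structures: the geometries are those of B3LYP-D3(BJ)/def2-SVP; each reaction energy is taken between the reactant and the product, each at its lowest located minimum; electronic energies in the gas phase are used throughout. This step's reaction energy reads -22.5 kcal/mol at B3LYP-D3(BJ)/def2-SVP and -21.2 kcal/mol at B3LYP-D3(BJ)/def2-TZVP; the shift is +1.3 kcal/mol. Among the 134 steps counted for this class, the median shift is +0.9 kcal/mol and eight of ten fall between +0.1 kcal/mol and +1.4 kcal/mol; this step is among those counted and lies inside that span. As to a further step of the class, the reaction energy at B3LYP-D3(BJ)/def2-TZVP is estimated as the one at B3LYP-D3(BJ)/def2-SVP plus 0.9 kcal/mol, with a margin of 0.8 kcal/mol, as far as that span reaches from the median; that margin is on the change of level alone; a margin of more than half the median (0.8 kcal/mol on 0.9 kcal/mol) leaves the sign of the shift settled in eight cases of ten and its size open between +0.1 kcal/mol and +1.4 kcal/mol: what carries over is which way, not how far. Applied to this step, the rule turns -22.5 kcal/mol into -21.6 kcal/mol (plus 0.9 kcal/mol); the calculation at B3LYP-D3(BJ)/def2-TZVP has -21.2 kcal/mol; the difference, 0.4 kcal/mol, is inside the margin; without the median shift the two values lie 1.3 kcal/mol apart. B3LYP-D3(BJ)/def2-TZVP puts this step's reaction energy too high: on the same geometries ωB97M-V/def2-TZVP gives -31.3 kcal/mol.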